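Both reactants, `CC(C)O[C:9]1=[CH:3][C@H:5](C)[S:2](=O)(=O)[CH2:7]1` and `C[C@H:5]1[CH:3]=[C:9](C2CCC2)[CH2:7][S:2]1(=O)=O`, are five-membered rings of S2, C5, C3, C9 and C7, with two oxygens on sulfur, a methyl group on C5 and a double bond between C3 and C9. They differ in one group, the one on C9: an isopropoxy group in one member, a cyclobutyl group in the other. As sulfur dioxide leaves, C5-S2 and C7-S2 break, C3-C9 drops to a single bond, and C5-C3 and C9-C7 rise to double bonds. The varied group therefore sits on an atom that neither gains nor loses a neighbour, next to C7, the atom that gives up its bond to S2.

The forecaster thought that the cyclobutyl group would share no lone pair and would change the barrier only marginally. In the reactant the isopropoxy group should make an enol ether of C3 and C9 and stabilize the ring somewhat, and that alone would raise the barrier. The forecaster reasoned that C7 would develop a deficit as sulfur took its electron pair away, and that the oxygen lone pair could relay into it through C9, but this mistakes the oxygen's role: on the middle carbon of an allyl unit it cannot take up such a deficit, and it donates to C7 only as the diene's C9-C7 double bond forms. The forecaster expected the supposed donation into that deficit to outweigh the stabilization of the reactant and give the isopropoxy member the lower barrier, and it expected the two effects to cancel in part.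

Barriers are counted from the reactant at its lowest located minimum; unless something else is named they are given in electronic energy, in the gas phase, at ωB97M-V/def2-TZVP//B3LYP-D3(BJ)/def2-SVP. The blind forecast that the isopropoxy member would have the lower barrier holds: the barrier in electronic energy above the reactant at its lowest located minimum at ωB97M-V/def2-TZVP//B3LYP-D3(BJ)/def2-SVP in the gas phase for the isopropoxy member, 31.2 kcal/mol, is lower than that for the cyclobutyl member, 34.5 kcal/mol. On the size of the gap, the blind forecast of 1.5 kcal/mol for the gap by which the isopropoxy member would lie below the other, both barriers taken in electronic energy above the reactant at its lowest located minimum at ωB97M-V/def2-TZVP//B3LYP-D3(BJ)/def2-SVP in the gas phase, came out 1.8 kcal/mol too small, which counts as a hit. In the calculation, the barrier in electronic energy above the reactant at its lowest located minimum at ωB97M-V/def2-TZVP//B3LYP-D3(BJ)/def2-SVP in the gas phase of the isopropoxy member lies 3.3 kcal/mol below that of the cyclobutyl member. For comparison, the barrier in electronic energy above the reactant at its lowest located minimum at B3LYP-D3(BJ)/def2-SVP in the gas phase for the cyclobutyl member, 19.7 kcal/mol, is higher than that for the isopropoxy member, 17.5 kcal/mol.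

The transition states come next. The charges are IAO charges and the bond orders are of Wiberg's kind, in the IAO basis, at B3LYP-D3(BJ)/def2-SVP. The group stands next to C7, and the bond to ask about is C7-S2, with C5-S2 on the other side of sulfur. At the transition state of the isopropoxy member, C7-S2 is less advanced than C5-S2, and C5-S2 is further along than C7-S2 at the transition state of the cyclobutyl member. Over both breaking bonds, the mean share of their change in bond order that the two breaking bonds have made at the transition state of the isopropoxy member, 45%, is smaller than that at the transition state of the cyclobutyl member, 53%. How evenly the bonds change is a further measure: the synchronicity at the transition state of the isopropoxy member, 0.71, is smaller than that at the transition state of the cyclobutyl member, 0.80. Along the path, the transition state is central in both members. At the end of the step stand the diene and sulfur dioxide, and the reaction energy in electronic energy between the separate, relaxed molecules of the two sides at ωB97M-V/def2-TZVP//B3LYP-D3(BJ)/def2-SVP in the gas phase for the cyclobutyl member, 18.8 kcal/mol, is higher than that for the isopropoxy member, 17.0 kcal/mol.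

The charges on the reacting atoms begin at C5, on the side of the ring away from the group: the charge on C5 at the transition state of the cyclobutyl member, -0.12 e, and that at the transition state of the isopropoxy member, -0.12 e, are about the same. At sulfur, the charge on S2 at the transition state of the cyclobutyl member, 1.50 e, is more negative than that at the transition state of the isopropoxy member, 1.54 e. At C7, the neighbour of C9, the charge on C7 at the transition state of the cyclobutyl member, -0.37 e, is more positive than that at the transition state of the isopropoxy member, -0.43 e. Does the charge on C7 go along with the barrier here?

In this pair the lower barrier in electronic energy above the reactant at its lowest located minimum at ωB97M-V/def2-TZVP//B3LYP-D3(BJ)/def2-SVP in the gas phase goes with the more negative charge on C7 at the transition state.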